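Which atoms make up the ring in which the bonds change? In `CC(C)(C)[C:9]#[N+:4][N-:1]C.Cl[C:7]#[CH:2]>>CC(C)(C)[c:9]1[n:4][n:1](C)[c:7](Cl)[cH:2]1` they are C9, N4, N1, C7 and C2: at the saddle point these reacting atoms form a ring of five.

The step drawn here, read from left to right, is a 1,3-dipolar cycloaddition of a nitrile imine to an alkyne.

What does the nitrogen-containing molecule bring? The molecule `C[N-:1][N+:4]#[C:9]C(C)(C)C` is a chain of three reacting atoms, C9, N4 and N1. C9 carries a tert-butyl group and is joined to N4 by a triple bond. N4 carries a formal positive charge and has no substituent; its two neighbours are C9 and N1. N1, at the other end of the chain, carries a formal negative charge and a methyl group.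

What does the other molecule bring? The molecule `[CH:2]#[C:7]Cl` has two carbons joined by a triple bond, C2-C7. C7 bears the chlorine and C2 bears the hydrogen.

Which atom meets which? The labels answer this. Two bonds form, C9-C2 and N1-C7. The first of these joins the carbon with the tert-butyl group to the carbon with the hydrogen. The second joins the nitrogen with the methyl group to the carbon with the chlorine.

What happens to the triple bonds? C9-N4 drops to a double bond, and C2-C7 drops to a double bond. N4-N1 remains the link between the two nitrogens.

What is new in the product `C[n:1]1[n:4][c:9](C(C)(C)C)[cH:2][c:7]1Cl`? It has a ring, closed by the two new bonds, and neither formal charge remains. N1 now bears its methyl group and C7, while C7 bears the chlorine and C2 its hydrogen, and C9 is bonded to C2.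

In this class two molecules meet at the saddle point; level, geometries and harmonic frequencies: B3LYP-D3(BJ)/def2-SVP, gas phase; both barriers count from the separated molecules. The energy that vibrations keep at absolute zero, the zero-point energy, differs between starting point and saddle point: that difference is added. 3.1 kcal/mol in electronic energy, 3.7 kcal/mol with zero-point energy: a correction of +0.6 kcal/mol. 108 reactions counted for the class: a median correction of +0.8 kcal/mol, four in five between +0.5 kcal/mol and +1.1 kcal/mol. What to try on a further reaction of the class: add 0.8 kcal/mol, allow a margin of 0.3 kcal/mol; at least four cases in five stayed inside that. Here: 3.9 kcal/mol by the sum, 3.7 kcal/mol by the calculation: 0.2 kcal/mol apart, inside the margin.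

How often such an estimate holds was counted on some computed cases of the class; for further cases it may hold less often.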